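What can be read off the drawing before any energy is asked for? The starting structure, with labels, is `C/[C:6]([C:1](=[O:8])[O:2]O)=[CH:5]\N`. C1 is a carbonyl carbon: it carries the double bond to O8 and a single bond to O2, and O2 bears a further oxygen with its hydrogen, a hydroperoxy unit. C6 is joined to C1, carries a methyl group, and is doubly bonded to C5. C5 holds one hydrogen and an amino group.

Which bonds have to change? Written out, the event is `C/[C:6]([C:1](=[O:8])[O:2]O)=[CH:5]\N>>C[C:6](=[C:1]=[O:8])[CH:5](N)[O:2]O`. C5-O2 forms. C1-O2 breaks. C6-C5 drops to a single bond, and C1-C6 rises to a double bond, so the product carries a ketene unit. C1, O2, C5 and C6 close a ring of four atoms at the transition state; O8 stands outside that ring.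

Where, then, is the fork? There is none: both paths change the same bonds, and they are one and the same reaction. Path 1 ends in `C[C:6](=[C:1]=[O:8])[CH:5](N)[O:2]O`, drawn with no descriptor at C5. Path 2 ends in `C[C:6](=[C:1]=[O:8])[C@H:5](N)[O:2]O`, where the new stereocentre at C5 is assigned. The reaction gives both enantiomers, and any gap between the paths' numbers comes only from the shapes of the structures computed, not from the hand or stereo mark drawn.

What would one say from the drawings alone? The forecaster reasoned that C5 in the starting structure has no stereochemistry and that nothing in the molecule is chiral before the shift. It reasoned that the oxygen could land on either side of the double bond, and that the two saddle points should therefore be mirror images or one structure written twice. Mirror images should have equal energies, so the forecaster expected the two barriers to coincide. Any residue was expected to come from different conformers of the hydroperoxy group.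

An energy is needed now, and its convention comes with it: unless something else is named, an energy here is an electronic energy at ωB97M-V/def2-TZVP on geometries from B3LYP-D3(BJ)/def2-SVP in the gas phase, and a barrier is counted from the minimum at the reactant end of the path. The blind forecast that the two barriers would come out about the same does not hold for the structures computed: the barrier in electronic energy above the minimum at the reactant end of the path at ωB97M-V/def2-TZVP//B3LYP-D3(BJ)/def2-SVP in the gas phase on path 1, 50.7 kcal/mol, is higher than that on path 2, 48.9 kcal/mol. Mirror images do have equal energies, but the saddle points computed differ in shape and are not exact mirror images. As to the size of the difference, the blind forecast of 0.1 kcal/mol for the gap between the two barriers in electronic energy above the minimum at the reactant end of the path at ωB97M-V/def2-TZVP//B3LYP-D3(BJ)/def2-SVP in the gas phase came out 1.7 kcal/mol too small.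

What is the verdict between the two paths? In the calculation, the barrier in electronic energy above the minimum at the reactant end of the path at ωB97M-V/def2-TZVP//B3LYP-D3(BJ)/def2-SVP in the gas phase of path 2 lies 1.8 kcal/mol below that of path 1, and path 2 is favoured over path 1 only through the shapes computed for the same reaction, not as a route to a different product. Does this depend on the single-point level? On the geometry's own level the optimisation yields a 50.5 kcal/mol barrier in electronic energy above the minimum at the reactant end of the path at B3LYP-D3(BJ)/def2-SVP in the gas phase on path 1. The counterpart is a 48.6 kcal/mol barrier in electronic energy above the minimum at the reactant end of the path at B3LYP-D3(BJ)/def2-SVP in the gas phase on path 2.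

Do the product sides differ? The computed answer is that the reaction energy in electronic energy between the minima at the two ends of the path at ωB97M-V/def2-TZVP//B3LYP-D3(BJ)/def2-SVP in the gas phase on path 1, 28.7 kcal/mol, and that on path 2, 28.5 kcal/mol, are about the same.

The two saddle points are the next thing to inspect. What are the distances in the four-membered ring? The optimised saddle point has C5-O2 at 1.93 Å and C1-O2 at 1.63 Å at the transition state of path 1. Its rival has C5-O2 at 1.81 Å and C1-O2 at 1.71 Å at the transition state of path 2. Setting the forming bond side by side, C5-O2 at the transition state of path 2, 1.81 Å, is shorter than that bond at the transition state of path 1, 1.93 Å. For the breaking bond, C1-O2 at the transition state of path 1, 1.63 Å, is shorter than that bond at the transition state of path 2, 1.71 Å.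

How far have these two bonds come in bond order? A definition has to be fixed beforehand: the bond orders are of Wiberg's kind, in the IAO basis, at B3LYP-D3(BJ)/def2-SVP. By that count, C5-O2 stands at 40% of its change in bond order at the transition state of path 1, and C1-O2 stands at 43% of its change in bond order. On the other path, C5-O2 stands at 51% of its change in bond order at the transition state of path 2, and C1-O2 stands at 51% of its change in bond order. On the position along the path, the transition state is central in both paths.

Which C5-O2 distance at the transition state goes with the lower barrier here? In this pair the lower barrier in electronic energy above the minimum at the reactant end of the path at ωB97M-V/def2-TZVP//B3LYP-D3(BJ)/def2-SVP in the gas phase goes with the shorter C5-O2 distance at the transition state.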